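The forecaster's first thought, on seeing `[H]/N=[CH:3]\[CH2:7]C/[C:2](O)=[N:9]\[H]` set beside `[H]/N=[CH:3]\[NH:9][C:2]1(O)C[CH2:7]1`, was that the formimine carbon would have to travel from a carbon to a nitrogen while the chain closes on itself. What has to happen can be read from the drawing. C7-C3 breaks, and the new bond C3-N9 forms in its place. C7-C2 forms as well; one methylene lies between C7 and C2 in the chain, so a three-membered carbon ring closes. C2-N9 drops to a single bond. The whole step, with its labels, is `[H]/N=[CH:3]\[CH2:7]C/[C:2](O)=[N:9]\[H]>>[H]/N=[CH:3]\[NH:9][C:2]1(O)C[CH2:7]1`.

How costly should this be? The forecaster reasoned that the migrating carbon would have to bridge its old and its new partner in an arrangement unlike normal bonding. It thought that the nitrogen would have to give up its double bond to take the newcomer, and that the chain would have to bend sharply for the ring to close. It concluded that a reorganisation of this many bonds should meet a barrier above those of ordinary pericyclic reactions. The forecaster judged that the amidine-type conjugation of the product would help, but it expected the cost of the small ring to leave the step uphill. From that it inferred that the transition state would be late. The forming ring bond was expected to be largely made by then, and the breaking bond was expected to be stretched somewhat more than the forming one.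

What must be known first is the geometry at the saddle point, where the reacting atoms form a ring of four atoms. Start with the bond that closes the carbon ring. The optimised structure has C7-C2 measuring 2.09 Å at the transition state, against C7-C2 measuring 1.50 Å at the product end of the path. The blind forecast of 2.05 Å for C7-C2 at the transition state is 0.04 Å shorter than the calculated value and counts as a hit. Next, how stretched is the bond that the formimine carbon leaves? Here the geometry shows C7-C3 measuring 2.14 Å, starting from C7-C3 measuring 1.51 Å at the reactant end of the path. On this distance, the blind forecast of 2.15 Å for C7-C3 at the transition state is 0.01 Å longer than the calculated value and counts as a hit. The third contact completes the set, with C3-N9 measuring 1.70 Å and C3-N9 measuring 1.39 Å at the product end of the path.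

Distances alone do not say how much bonding is in place, and a scale is needed for that: the charges are IAO charges and the bond orders are of Wiberg's kind, in the IAO basis, at B3LYP-D3(BJ)/def2-SVP. On that scale C7-C2 has made 23% of its change in bond order at the transition state, while C3-N9 has made 54% of its change in bond order. By this measure the ring bond C7-C2 is less far along than the forecaster expected in calling it largely made. For the breaking bond, C7-C3 has made 58% of its change in bond order. The fourth bond of the set shows a C2-N9 bond order of 1.22. And the overall position? On average the three forming and breaking bonds stand at 45% of their change in bond order. As to where the saddle point lies along the change, the blind forecast that the transition state would be late does not hold: this is a central transition state.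

That leaves the energies, and before any of them the convention has to be fixed: barriers are counted from the minimum at the reactant end of the path; unless something else is named they are given in electronic energy, in the gas phase, at M06-2X/def2-TZVP//B3LYP-D3(BJ)/def2-SVP. Where does the product end stand? The computed path ends with a reaction energy in electronic energy between the minima at the two ends of the path at M06-2X/def2-TZVP//B3LYP-D3(BJ)/def2-SVP in the gas phase that comes to 14.6 kcal/mol. How high is the climb, and how much depends on the functional? The geometry level itself yields a 93.4 kcal/mol barrier in electronic energy above the minimum at the reactant end of the path at B3LYP-D3(BJ)/def2-SVP in the gas phase. A second functional on the same structures yields a 96.0 kcal/mol barrier in electronic energy above the minimum at the reactant end of the path at ωB97M-V/def2-TZVP//B3LYP-D3(BJ)/def2-SVP in the gas phase. A third functional, again on these structures, brings a 94.8 kcal/mol barrier in electronic energy above the minimum at the reactant end of the path at M06-2X/def2-TZVP//B3LYP-D3(BJ)/def2-SVP in the gas phase. The blind forecast of 62.0 kcal/mol for the barrier in electronic energy above the minimum at the reactant end of the path at M06-2X/def2-TZVP//B3LYP-D3(BJ)/def2-SVP in the gas phase lies 32.8 kcal/mol under the calculated value.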